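On seeing `N/[CH:6]=[C:2](\O)[CH:3](N)[C:5](=O)O` and `N/[CH:3]=[C:2](/O)[CH:6](N)[C:5](=O)O`, the forecaster thought of a shift of a carbon group from one end of a three-carbon chain to the other. The drawn structures give the frame. The carboxyl carbon C5 is bonded to C3 in the reactant and to C6 in the product. The bond C3-C5 breaks and the bond C5-C6 forms. C2, which bears the hydroxyl group, lies between C3 and C6. C2-C6 drops to a single bond, and C3-C2 rises to a double bond. Both C3 and C6 carry an amino group, on either side of the arrow.

The forecaster reasoned that the two ends of the step are close to mirror images in connectivity. Each side was thought to be an enol with one amino group on the double bond and one on the carbon that holds the carboxyl group. The forecaster concluded that the saddle point should therefore lie about midway along the path.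

On the barrier, the forecaster argued that a shift of a saturated carbon on one side of a three-carbon chain should be disfavoured by orbital symmetry, mistakenly treating C5, which is a trigonal carboxyl carbon, as saturated. From that premise it reasoned that C5 would find no way to invert across so short a span. The forecaster thought that the pi system of the carboxyl group could take part, and that the enol fragment could donate into it. The hydroxyl group and the two amino groups were expected to stabilise the chain, and the oxygens of the carboxyl group were expected to stabilise the migrating fragment. The forecaster judged that these groups should bring the barrier below that of a bare hydrocarbon shift, yet it expected the step to stay intrinsically difficult.

On the geometry, the forecaster pictured C5 bridging C3 and C6. Both partial bonds should be stretched beyond a normal single bond, since bonding to the migrating carbon was thought to be weak on both sides at once. The forecaster expected the two lengths to be close. The forming bond should be the slightly longer one, since the attacking carbon was expected to approach from outside the chain.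

At the optimised saddle point the reacting atoms C5, C6, C2 and C3 make up a ring of four, and the vibrational analysis yields a single imaginary frequency of 754i cm-1. The new bond is taken up at its own place on the path: the structure has C5-C6 at 1.75 Å at the transition state. The forecast of 2.18 Å for C5-C6 was 0.43 Å too long. The bond that is given up starts as C3-C5 at 1.53 Å at the reactant end of the path and appears as C3-C5 at 1.76 Å at the transition state. For this second distance, the forecast of 2.10 Å for C3-C5 was 0.34 Å too long.

How far each bond has changed is a matter of bond orders; the bond orders are of Wiberg's kind, in the IAO basis and the charges are IAO charges, at B3LYP-D3(BJ)/def2-SVP. The calculation finds C5-C6 with a bond order of 0.61 at the transition state and C3-C5 with a bond order of 0.64. In terms of progress, C5-C6 has covered 64% of the way to its product bond order, while C3-C5 has covered 31% of the way to its product bond order. On average the two forming and breaking bonds stand at 48% of their change in bond order. As to where the saddle point lies, the blind forecast that the transition state would be central holds: this is a central transition state.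

The remaining question is the height of the climb. For the energies, barriers are counted from the minimum at the reactant end of the path; unless something else is named they are given in electronic energy, in the gas phase, at ωB97M-V/def2-TZVP//B3LYP-D3(BJ)/def2-SVP. The step ends with a -2.6 kcal/mol reaction energy in electronic energy between the minima at the two ends of the path at ωB97M-V/def2-TZVP//B3LYP-D3(BJ)/def2-SVP in the gas phase. The migration of C5 has a barrier in electronic energy above the minimum at the reactant end of the path at ωB97M-V/def2-TZVP//B3LYP-D3(BJ)/def2-SVP in the gas phase that comes to 61.9 kcal/mol. The blind forecast of 42.0 kcal/mol for the barrier in electronic energy above the minimum at the reactant end of the path at ωB97M-V/def2-TZVP//B3LYP-D3(BJ)/def2-SVP in the gas phase was 19.9 kcal/mol too low.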